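`[CH3:5][CH3:6].O[C:8]1=[C:1]=[CH:4]1`

A hydroxyl group sits on C8, one hydrogen sits on C4, and C1 carries nothing beyond its ring bonds, while C5 and C6 each bear three hydrogens, H5 on C5 and H6 on C6 among them. The reaction as drawn is `[CH3:5][CH3:6].O[C:8]1=[C:1]=[CH:4]1>>[CH2:5]=[CH2:6].O[CH:8]1[CH:1]=[CH:4]1`. In this step two carbon-hydrogen bonds form, two carbon-hydrogen bonds break, a carbon-carbon single bond becomes a double bond and a carbon-carbon double bond becomes a single bond; the steps of its class, steps that start from two molecules, taken from a public data set and computed anew, all share this pattern of bonds between the same elements. In the steps of one class the same bonds change and the same ones share an atom; the members have at most 10 non-hydrogen atoms. One reactant is ethane, with a single bond joining C5 and C6. The other is a three-membered carbon ring made up of C8, C1 and C4, in which C1 stands between two drawn double bonds. The two hydrogens come from neighbouring carbons and end on neighbouring carbons, with C8 and C1 sharing one of those double bonds in the reactant. C6-H6 breaks and H6-C8 forms; in the same step C5-H5 breaks and H5-C1 forms. C6-C5 rises to a double bond, and ethene is one product, each of its carbons bearing two hydrogens. The other product is a three-membered ring with one drawn double bond, between C1 and C4, in which C8 now bears the hydroxyl group and the former H6, and C1 bears the former H5. B3LYP-D3(BJ)/def2-SVP, gas phase, for energies, geometries and harmonic frequencies alike; in this class two molecules meet at the saddle point, and both barriers count from the separated molecules. Vibrations keep half a quantum each even at absolute zero: the zero-point energy; its change on the way to the saddle point goes into the barrier. With zero-point energy the barrier of this step reads 42.0 kcal/mol, in electronic energy 45.2 kcal/mol: they differ by the correction, -3.2 kcal/mol. 74 of this class's steps give a median correction of -3.3 kcal/mol; their middle four fifths span -4.0 kcal/mol to -2.7 kcal/mol; the step told here lies inside that range. On a further step of the class take 3.3 kcal/mol off the electronic barrier and keep a margin of 0.7 kcal/mol: that held in at least four of five counted steps. The rule's answer for this step is 41.9 kcal/mol, the calculated barrier 42.0 kcal/mol; they part by 0.1 kcal/mol: inside the margin. For steps of this kind the more reliable ωB97M-V/def2-TZVP puts the electronic barrier about 10 kcal/mol higher than B3LYP-D3(BJ)/def2-SVP does, which would make it about 55 kcal/mol for this step.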